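In `C[C:3]#[N+:4][O-:8].CO[C:2]1=[CH:6]CCC1=O>>CO[C@@:2]12C(=O)CC[C@@H:6]1[C:3](C)=[N:4][O:8]2`, which bonds are made and broken at C3, C6, O8 and C2, and how high is the barrier?

As drawn, from left to right, this step is a 1,3-dipolar cycloaddition of a nitrile oxide to an alkene.

Two bonds form, C3-C6 and O8-C2, and neither side of the drawing shows a bond broken outright. The nitrile oxide is the chain of C3, N4 and O8: a methyl group stands on C3, C3-N4 is a triple bond, N4 carries a formal positive charge and O8 a formal negative one. Its partner is a cyclopentenone, a five-membered carbocycle with the C2-C6 double bond inside the ring. C2 bears a methoxy group and is joined to the ketone carbon; C6 bears one hydrogen and is joined to a ring methylene. In the product, C6-C2 drops to a single bond, C3-N4 is a double bond, and N4 and O8 carry no formal charge. The new bonds close a second five-membered ring of C2, O8, N4, C3 and C6, fused to the carbocycle along C2-C6. C2 now holds O8, the methoxy oxygen, the ketone carbon and C6; C6 holds C3, C2, a ring methylene and its hydrogen. Both are drawn as defined stereocentres.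

The geometries are those optimised in the gas phase, and a solvent model enters by single-point energies on them; a barrier is counted from the separated molecules; every barrier here is an electronic energy at B3LYP-D3(BJ)/def2-SVP. This step's barrier stands at 5.4 kcal/mol in the gas phase and at 9.0 kcal/mol in a conductor-like polarizable continuum model of acetonitrile, a shift of +3.6 kcal/mol with the change of medium. Looking at all 1,540 counted steps of this class, this change of medium moves the barrier by +1.6 kcal/mol in the median; +0.8 kcal/mol to +3.0 kcal/mol covers eight of ten steps; this step is one of the counted; it lies above that span. If a further step of this class is in question, the class's rule gives that step's barrier in the conductor-like model of acetonitrile as the one in the gas phase plus 1.6 kcal/mol, the margin being 1.4 kcal/mol, the span's greatest distance from the median; the margin takes up the spread of the shift: how near a continuum model comes to a real solvent is another matter; at 1.4 kcal/mol the margin is over half of the median's 1.6 kcal/mol: the rule says which way the barrier shifts rather than how far. With this step's own numbers the rule reads 5.4 kcal/mol plus 1.6 kcal/mol, or 7.0 kcal/mol; in the conductor-like model of acetonitrile the calculation finds 9.0 kcal/mol, so that 2.0 kcal/mol lies between the two, outside the margin; had nothing been added, 3.6 kcal/mol would lie between the two.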